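Notes to self, reading the drawing first: `[nH]1c(=O)[cH:5][c:9](Oc2ccc(Cl)cc2)c2c1c([N+](=O)[O-])ccc2.[CH3:6]>>c1cc(ccc1Cl)O[C:9]1c2c(c([N+]([O-])=O)ccc2)NC(=O)[C@H:5]1[CH3:6]`. C5 carries one hydrogen and is bonded to the ring carbonyl carbon and to C9. C9 carries an aryloxy oxygen whose ring bears a chlorine, and it is bonded to the fused benzene ring with the nitro group. The other partner is the methyl radical, and its carbon is C6. The new bond is C5-C6, and C5-C9 falls to a single bond.

The step is an addition of a small carbon radical to a carbon of a six-membered aromatic ring.

From the structures the forecaster expected the unpaired electron to sit on C9. It reasoned that the fused benzene ring and the oxygen lone pair would stabilise this radical. The forecaster thought the carbonyl next to C5 would suit the mildly nucleophilic methyl radical, but it judged that the oxygen on C9 would offset part of this polar help. The loss of ring delocalisation should raise the barrier slightly, while radical stabilisation and polar effects should lower it. It judged the barrier from these opposing terms. The forecaster expected a clearly exothermic step with an early transition state, and it inferred the length of the forming bond from that picture.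

Geometry next. The ring bond in question shows C5-C9 of length 1.34 Å at the path's reactant end. The calculation yields C5-C6 measuring 2.28 Å at the saddle and C5-C9 at 1.37 Å in the transition state. The guess of 2.30 Å for C5-C6 is 0.02 Å longer than the calculated value. Both are drawn single on the right of the arrow, and the optimised structure shows a C5-C6 length of 1.54 Å at the product end and C5-C9 at 1.49 Å at the path's product end.

Now the energies: the zero is the isolated molecules, with gas-phase electronic energy. The geometries and energies come from the neural network potential OrbMol v2. The step comes out with a barrier of 4.2 kcal/mol. The blind guess of 6.5 kcal/mol for the barrier lies 2.3 kcal/mol over the calculated value. As for the two sides, the computation finds a reaction energy of -30.0 kcal/mol between the isolated, relaxed molecules of both sides. The path was followed from a single initial conformer. The potential imitates ωB97M-V with def2-TZVPD. The energy of the separated reactants was raised by four tenths of a kcal/mol, a correction fitted to DFT on related steps.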